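In `[O-:8][c:9]1c(c(n[nH]1)-c1ccccc1)/N=N/c1ccccc1.Fc1ccc(cc1)[CH2:2][Br:7]>>c1ccc(cc1)/N=N/c1c(n[nH][c:9]1[O:8][CH2:2]c1ccc(F)cc1)-c1ccccc1.[Br-:7]`, as drawn, O8-C2 forms and C2-Br7 breaks.

In kind, the step is an SN2 attack on an alkyl halide by an aryloxide.

What sits on the reacting atoms? C2 is a methylene carbon, bonded to Br7 and to a benzene ring that carries fluorine in the para position. O8 bears the formal negative charge of the substrate and is bonded to C9. C9 has two neighbours in its ring: a nitrogen that bears hydrogen, and a carbon that bears the azo group. The substrate's ring has five atoms, two of them nitrogen, and a phenyl group stands on its third carbon. In the product, O8 is bonded to both C9 and C2, and Br7 is a bromide ion.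

How far apart do these atoms stand at the saddle point? The fluorobenzyl bromide has a C2-Br7 length of 1.97 Å at the reactant end of the path. The saddle point shows O8-C2 at 2.00 Å and C2-Br7 at 2.56 Å in the transition state. The product has O8-C2 at 1.44 Å at the path's product end.

What angle do the three atoms make between the incoming oxygen and the outgoing bromine? O8, C2 and Br7 span an angle O8-C2-Br7 of 162° at the saddle.

How much bonding do the two changing links carry in that structure? Here, GFN2-xTB supplied the Wiberg bond orders and the charges. The structure has an O8-C2 bond order of 0.31 in the transition structure and a C2-Br7 bond order of 0.42.

And the link from O8 into the ring? O8-C9 is drawn single on both sides, and the computation finds an O8-C9 bond order of 1.36.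

Which partner gives electrons? The substrate has given up charge at the saddle point, and the fluorobenzyl bromide has taken up charge at the transition state.

How high is the step? For this question, barriers count from the partners' complex, in gas-phase electronic energy, unless noted. OrbMol v2 (a neural network potential) yielded both geometries and energies. The climb comes out as a barrier of 19.7 kcal/mol. The path began from a single starting conformer. The potential stands in for ωB97M-V/def2-TZVPD.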